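What can be read off the drawing before any energy is asked for? The reactant of the exo path, `CC(C)(C)[C:6]1=[CH:9][CH2:4][O:2][S@@:7](=O)[CH2:1]1`, is a ring of six atoms as drawn. C6 carries a tert-butyl group and is joined by a double bond to C9. C1 is a methylene group that stands between C6 and the sulfur S7. C4 is a methylene group that stands between C9 and the ring oxygen O2. S7 bears one further oxygen outside the ring, and S7 is a stereocentre. The reactant of the endo path, `CC(C)(C)[C:6]1=[CH:9][CH2:4][O:2][S@:7](=O)[CH2:1]1`, has the same atoms joined in the same way and the other configuration at S7. The two drawings are mirror images, and either enantiomer can take either path.

Which bonds have to change? The whole reaction on the exo path is `CC(C)(C)[C:6]1=[CH:9][CH2:4][O:2][S@@:7](=O)[CH2:1]1>>CC(C)(C)[C:6]([CH:9]=[CH2:4])=[CH2:1].O=[S:7]=[O:2]`. C1-S7 breaks and C4-O2 breaks. C1-C6 rises to a double bond, C9-C4 rises to a double bond, O2-S7 rises to a double bond, and C6-C9 drops to a single bond. What leaves is sulfur dioxide, `O=S=O`, and what stays is the diene `C=CC(=C)C(C)(C)C`. The endo path has the same list of bonds and the same two products. At the transition state the reacting atoms form a ring of six atoms in both paths. The fork is a matter of the shape of the transition state: one path is exo, the other endo.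

What would one say from the structures alone? The forecaster reasoned that the oxygen outside the ring, with its lone pairs, could interact with the developing pi system of the diene in the endo arrangement. It thought that this interaction would be missing in the exo arrangement. The tert-butyl group on C6 was thought to be remote from the breaking bonds, and the forecaster expected that it would do little to tell the two paths apart. The forecaster expected that the endo path would have the lower barrier, with a moderate gap.

A barrier means nothing until its convention is fixed: unless something else is named, an energy here is an electronic energy at ωB97M-V/def2-TZVP on geometries from B3LYP-D3(BJ)/def2-SVP in the gas phase, and a barrier is counted from the reactant at its lowest located minimum. On the ranking of the two barriers, the blind forecast that the endo path would have the lower barrier holds: the barrier in electronic energy above the reactant at its lowest located minimum at ωB97M-V/def2-TZVP//B3LYP-D3(BJ)/def2-SVP in the gas phase on the exo path, 26.1 kcal/mol, is higher than that on the endo path, 24.6 kcal/mol. As to the size of the gap, the blind forecast of 2.0 kcal/mol for the gap by which the endo path would lie below the other, both barriers taken in electronic energy above the reactant at its lowest located minimum at ωB97M-V/def2-TZVP//B3LYP-D3(BJ)/def2-SVP in the gas phase, came out 0.5 kcal/mol too large, which counts as a hit.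

How do the two numbers stand side by side? In the calculation, the barrier in electronic energy above the reactant at its lowest located minimum at ωB97M-V/def2-TZVP//B3LYP-D3(BJ)/def2-SVP in the gas phase of the exo path lies 1.5 kcal/mol above that of the endo path. The verdict follows from these barriers: the endo path is favoured over the exo path, of the paths computed.

Do the two paths end at different heights? They share their products, and the reaction energy in electronic energy between the separate, relaxed molecules of the two sides at ωB97M-V/def2-TZVP//B3LYP-D3(BJ)/def2-SVP in the gas phase on the endo path, 12.4 kcal/mol, and that on the exo path, 12.4 kcal/mol, are about the same.

What then sets the two transition states apart? To ask how far a bond has come, one has to know how that is counted: bond orders are Wiberg bond orders in the IAO basis, at B3LYP-D3(BJ)/def2-SVP. On the place of the saddle point along the path, the transition state is central in both paths. For the breaking bonds C1-S7 and C4-O2, the two paths are about the same in the mean share of their change in bond order that the two breaking bonds have made, the share of its change in bond order that C1-S7 has made, the share of its change in bond order that C4-O2 has made and the synchronicity, all at the transition state.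

One question is left: how does the comparison look at the level of the geometries themselves? There, the barrier in electronic energy above the reactant at its lowest located minimum at B3LYP-D3(BJ)/def2-SVP in the gas phase on the endo path, 19.9 kcal/mol, is lower than that on the exo path, 21.7 kcal/mol.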